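In `C[C:7]#[N+:9][O-:8]` the carbon end C7 carries a methyl group and the oxygen end O8 carries no further group, with N9 between the two. In `c1cncc([CH:4]=[CH2:3])c1` the alkene has two unlike ends: C4 carries the pyridine ring and one hydrogen, while C3 is a methylene end. The two ends of the one molecule can pair with the two ends of the other in two ways, and each pairing closes a five-membered ring of C7, N9, O8, C3 and C4. On the substituted carbon at carbon path, the bonds C7-C4 and O8-C3 form, and the product is `C[C:7]1=[N:9][O:8][CH2:3][C@H:4]1c1cccnc1`, with the pyridine ring on the carbon next to C7. On the substituted carbon at oxygen path, the bonds C7-C3 and O8-C4 form, and the product is `C[C:7]1=[N:9][O:8][C@H:4](c2cccnc2)[CH2:3]1`, with the pyridine ring on the carbon next to O8. On both paths C3-C4 drops to a single bond and C7-N9 drops to a double bond in the same step, and the methyl group stays on C7. The two paths differ only in which alkene carbon meets which end of the other molecule.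

From the structures one would expect the methyl group on C7 and the ring on C4 to stand in each other's way if these two carbons were to bond. The forecaster reasoned that the slim oxygen end would approach C4 with ease. The forecaster assumed that the frontier orbital coefficients would be largest on C3 and on C7, and it reasoned that a C7-C3 bond would give the best orbital match. The forecaster thought that the pyridine ring would make C4 the natural partner for the oxygen end. The forecaster expected that the substituted carbon at oxygen path would have the lower barrier. What follows is electronic energy at ωB97M-V/def2-TZVP on geometries from B3LYP-D3(BJ)/def2-SVP in the gas phase wherever nothing else is named, with each barrier counted from the separated molecules. The blind forecast that the substituted carbon at oxygen path would have the lower barrier does not hold: the barrier in electronic energy above the separated molecules at ωB97M-V/def2-TZVP//B3LYP-D3(BJ)/def2-SVP in the gas phase on the substituted carbon at carbon path, 12.6 kcal/mol, and that on the substituted carbon at oxygen path, 12.9 kcal/mol, are about the same.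

At the saddle point the reacting atoms form a ring of five atoms on either path. The bond orders are of Wiberg's kind, in the IAO basis and the charges are IAO charges, at B3LYP-D3(BJ)/def2-SVP. The optimised saddle point of the one pairing has C7-C4 at 2.21 Å and O8-C3 at 2.22 Å at the transition state of the substituted carbon at carbon path. At the transition state of the substituted carbon at carbon path, C7-C4 and O8-C3 are about equally far along. The rival pairing has C7-C3 at 2.17 Å and O8-C4 at 2.45 Å at the transition state of the substituted carbon at oxygen path. The transition state is early in both paths. On the gap between the two barriers, the barrier in electronic energy above the separated molecules at ωB97M-V/def2-TZVP//B3LYP-D3(BJ)/def2-SVP in the gas phase of the substituted carbon at oxygen path and that of the substituted carbon at carbon path lie 0.3 kcal/mol apart, which counts as about the same. The substituted carbon at carbon path and the substituted carbon at oxygen path lie too close to name a winner.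

Charge is the next question. The two paths are about the same in the charge on C7 and the charge on O8, all at the transition state. The alkene carbons carry the contrast. The calculation places a charge of -0.17 e on C4 at the transition state of the substituted carbon at carbon path and a charge of -0.23 e on C3. In the rival pairing the same two atoms carry a charge of -0.11 e on C4 at the transition state of the substituted carbon at oxygen path and a charge of -0.30 e on C3.

The two products come next. The reaction energy in electronic energy between the separate, relaxed molecules of the two sides at ωB97M-V/def2-TZVP//B3LYP-D3(BJ)/def2-SVP in the gas phase on the substituted carbon at oxygen path, -48.3 kcal/mol, is lower than that on the substituted carbon at carbon path, -47.1 kcal/mol. One further comparison concerns the level of the geometries. The barrier in electronic energy above the separated molecules at B3LYP-D3(BJ)/def2-SVP in the gas phase on the substituted carbon at carbon path, 9.0 kcal/mol, and that on the substituted carbon at oxygen path, 8.0 kcal/mol, are about the same.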